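`C/[CH:6]=[CH:8]/[CH2:4][B-:3](F)(F)[N+:1](C1CC1)=[CH2:9]`

Swap the cyclopropyl group on N1 of `C=[N+](C1CC1)[B-](F)(F)C/C=C/C` for an isopropyl group, giving `C=[N+](C(C)C)[B-](F)(F)C/C=C/C`: what does that one change do to the barrier? Let us put the step for the cyclopropyl member on the board: `C/[CH:6]=[CH:8]/[CH2:4][B-:3](F)(F)[N+:1](C1CC1)=[CH2:9]>>C[C@H:6]([CH2:9][N:1](C1CC1)[B:3](F)F)[CH:8]=[CH2:4]`. Everything else in the two drawings is identical. Reading the drawing, we see a new bond C6-C9 form and C4-B3 break. C8-C4 rises to a double bond, C6-C8 drops to a single bond, and N1-C9 drops to a single bond as well. Now we walk around the reacting atoms, C9, N1, B3, C4, C8, C6, and back to C9. That makes a ring of six atoms, and at the transition state of both members it is a boat.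

The varied group stands on N1. Neither the bond that forms nor the bond that breaks ends on N1. N1 is joined to B3, where a bond breaks, and to C9, where a bond forms, and the group sits one bond away from each of these atoms. We write two questions on the board. How high is the barrier in each member? And which of the two bonds, C4-B3 or C6-C9, differs between the members at the saddle point?

We begin with the energies. What follows is electronic energy at ωB97M-V/def2-TZVP on geometries from B3LYP-D3(BJ)/def2-SVP in the gas phase, with each barrier counted from the reactant at its lowest located minimum, wherever nothing else is named. Going from the cyclopropyl member to the isopropyl member raises the barrier in electronic energy above the reactant at its lowest located minimum at ωB97M-V/def2-TZVP//B3LYP-D3(BJ)/def2-SVP in the gas phase by 3.3 kcal/mol, from 15.4 kcal/mol to 18.7 kcal/mol.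

Now the saddle points, and we begin at boron. B3 sits directly on N1, and the breaking bond C4-B3 ends there. C4-B3 at the transition state of the cyclopropyl member, 1.92 Å, is shorter than that bond at the transition state of the isopropyl member, 1.97 Å. Then we cross the ring to C9, the other neighbour of N1, and to the forming bond C6-C9. The optimised structures have 2.10 Å for C6-C9 and 1.92 Å for C4-B3 at the transition state of the cyclopropyl member, beside 2.12 Å for C6-C9 and 1.97 Å for C4-B3 at the transition state of the isopropyl member.

How far has each bond come? Bond orders are Wiberg bond orders in the IAO basis, at B3LYP-D3(BJ)/def2-SVP. The two members are about the same in the C6-C9 distance, the share of its change in bond order that C6-C9 has made and the share of its change in bond order that C4-B3 has made, all at the transition state. Within the isopropyl member, how do the two bonds stand against each other? C4-B3 and C6-C9 are about equally far along at the transition state of the isopropyl member. And where on the path does the saddle point lie? The transition state is central in both members.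

Where does each step end? The cyclopropyl member arrives at `[CH2:4]=[CH:8][C@H:6](C)[CH2:9][N:1]([B:3](F)F)C1CC1` and the isopropyl member at `[CH2:4]=[CH:8][C@@H:6](C)[CH2:9][N:1]([B:3](F)F)C(C)C`, each with C8-C4 now a double bond and B3 still on N1. The reaction energy in electronic energy between the reactant and the product, each at its lowest located minimum at ωB97M-V/def2-TZVP//B3LYP-D3(BJ)/def2-SVP in the gas phase for the cyclopropyl member, -27.4 kcal/mol, is lower than that for the isopropyl member, -23.0 kcal/mol.

A second pair of barriers remains, from the method behind the geometries, for us to hold beside the first pair. The barrier in electronic energy above the reactant at its lowest located minimum at B3LYP-D3(BJ)/def2-SVP in the gas phase for the isopropyl member, 14.1 kcal/mol, is higher than that for the cyclopropyl member, 11.8 kcal/mol.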